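I start with what the forecaster could see. It had the two drawn molecules, the list of bonds that change, the method and the medium. It had no number from the calculation. I put myself in that seat and read the structures.

Partner A is `[CH2-:8]/[O+:1]=[N:4]\C`, which bears O1, N4 and C8, and partner B is `[CH3:5]O`, which bears H5 and C5. The whole change is `C/[N:4]=[O+:1]\[CH2-:8].O[CH3:5]>>C[NH:4][O:1][CH2:8][CH2:5]O`. In partner A the oxygen O1 carries a formal positive charge and the methylene carbon C8 a formal negative one. N4 is drawn doubly bonded to O1 and bears a methyl group. Partner B is one carbon with a hydroxyl group and three hydrogens, H5 among them. The product is a neutral chain. C8-C5 forms. N4-H5 forms. C5-H5 breaks. The reacting atoms C5, H5, N4, O1 and C8 close a ring of five atoms at the transition state.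

Now the forecast. The forecaster reasoned that partner A is a reactive dipole. It reasoned that the neutral product with two new sigma bonds should make the step release much energy. The forecaster argued that this should push the transition state toward the reactant side. The forecaster mistakenly thought that partner B brings an unactivated bond from carbon to hydrogen, though that bond is α to oxygen and so somewhat activated, and it reasoned that the hydroxyl group would polarise that bond only mildly. Breaking that bond inside a constrained ring should keep the barrier from being small, the forecaster judged. On geometry, the forecaster pictured H5 roughly midway between C5 and N4. C5-H5 would then be stretched beyond its normal length. The forecaster expected C8-C5 to be still long, since it thought that the carbon-carbon bond would trail the hydrogen shift. The forecaster concluded that both bonds would be partly developed, and it guessed a central transition state.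

I go to the calculation, geometry before energy. I take the carbon-carbon contact. The saddle point has a C8-C5 distance of 2.36 Å at the transition state, against a C8-C5 distance of 1.52 Å at the product end of the path. On this distance: the blind forecast of 2.25 Å for C8-C5 at the transition state is 0.11 Å shorter than the calculated value and counts as a hit. Next, the bond that gives up its hydrogen. The calculation gives a C5-H5 distance of 1.11 Å at the reactant end of the path and a C5-H5 distance of 1.30 Å at the transition state. On this length: the forecast of 1.35 Å for C5-H5 is 0.05 Å longer than the calculated value and counts as a hit. The receiving side completes the ring, with an N4-H5 distance of 1.41 Å.

How high is the climb? I fix the convention: the level is ωB97M-V/def2-TZVP//B3LYP-D3(BJ)/def2-SVP in the gas phase and the energies are given in electronic energy, unless something else is named; a barrier is counted from the complex of the two partners. I look at the cost of bending each partner into shape. The calculation gives an electronic distortion energy of partner A of 30.3 kcal/mol at B3LYP-D3(BJ)/def2-SVP in the gas phase. For the other molecule it gives an electronic distortion energy of partner B of 23.0 kcal/mol at B3LYP-D3(BJ)/def2-SVP in the gas phase. Set against these is an electronic interaction energy of -26.2 kcal/mol between the two distorted partners at the transition state at B3LYP-D3(BJ)/def2-SVP in the gas phase. Counted from the free molecules, the calculation gives a barrier in electronic energy above the separated molecules at B3LYP-D3(BJ)/def2-SVP in the gas phase that comes to 27.0 kcal/mol. The number that I want is a barrier in electronic energy above the complex of the two partners at ωB97M-V/def2-TZVP//B3LYP-D3(BJ)/def2-SVP in the gas phase that comes to 34.7 kcal/mol. On the barrier: the blind forecast of 27.0 kcal/mol for the barrier in electronic energy above the complex of the two partners at ωB97M-V/def2-TZVP//B3LYP-D3(BJ)/def2-SVP in the gas phase lies 7.7 kcal/mol under the calculated value. For the far side of the path the calculation gives a reaction energy in electronic energy between the minima at the two ends of the path at ωB97M-V/def2-TZVP//B3LYP-D3(BJ)/def2-SVP in the gas phase that comes to -56.5 kcal/mol.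

How far have the bonds come at the top? I need a definition: by bond order is meant the Wiberg bond order in the IAO basis, by charge the IAO charge, at B3LYP-D3(BJ)/def2-SVP. Bond by bond, C8-C5 has covered 33% of the way to its product bond order at the transition state, and N4-H5 has covered 41% of the way to its product bond order. For the breaking bond, C5-H5 has covered 41% of the way to its product bond order. As an average, the three forming and breaking bonds have made 38% of their change in bond order on average. On the look of the transition state: the blind forecast that the transition state would be central does not hold: the transition state is early.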